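Do the two bonds that close this ring grow at one pace? Nothing can be judged until the atoms are in view, and the step as drawn is `CCC[C:5]#[N+:2][N-:1]C.C[N:4]=[CH2:3]>>CCC[C:5]1=[N:2][N:1](C)[CH2:3][N:4]1C`.

As drawn, from left to right, this step is a 1,3-dipolar cycloaddition of a nitrile imine to an imine.

Partner A is `CCC[C:5]#[N+:2][N-:1]C`, which bears N1, N2 and C5, and partner B is `[CH2:3]=[N:4]C`, which bears C3 and N4. What can the drawing tell us? In partner A, C5 carries a propyl chain and is triply bonded to N2, which bears the formal positive charge. N1 bears the formal negative charge and a methyl group. In partner B, N4 carries a methyl group and is doubly bonded to C3, a methylene end. Two bonds form, C5-N4 and N1-C3, and they close a ring of five atoms: C5, N2, N1, C3 and N4. N4-C3 drops to a single bond, and C5-N2 is drawn double in the product. Each end of partner A meets a different atom of partner B, carbon to nitrogen at one site and nitrogen to carbon at the other. Does one site run ahead of the other?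

Distances are the plainest test. The optimised transition state, with a single imaginary frequency of 289i cm-1, has lengths of 2.12 Å for C5-N4 and 2.46 Å for N1-C3 at the transition state. Are two lengths enough, though? A yardstick is needed, and the product supplies it, with a C5-N4 distance of 1.41 Å at the product end of the path and an N1-C3 distance of 1.46 Å.

Bond orders are the second test, and here charges are IAO charges and bond orders are Wiberg bond orders in the IAO basis, at B3LYP-D3(BJ)/def2-SVP. The bond order of C5-N4 at the transition state, 0.27, is larger than that of N1-C3, 0.19. Measured against the product, C5-N4 has covered 25% of the way to its product bond order at the transition state, and N1-C3 has covered 18% of the way to its product bond order. What of the bonds already present? The calculation finds a C5-N2 bond order of 2.05, an N4-C3 bond order of 1.75 and an N2-N1 bond order of 1.42.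

Where on the path does this structure stand? The two forming bonds have made 21% of their change in bond order on average, and this is an early transition state.

So what of the opening question? Along the path N1-C3 lags behind C5-N4. Is there a resting point between the two bond formations? The path runs in two stages through a single transition state, with no minimum between them. The motion at the saddle point can be checked as well: of the stretching of the two forming bonds in the imaginary mode, C5-N4 makes up 84%.

Does either partner give electrons to the other on the way up? The transition state carries a net charge of 0.01 e on partner A at the transition state and a net charge of -0.01 e on partner B at the transition state. The frontier orbitals bear on the same question: the gap from the HOMO of partner A to the LUMO of partner B at B3LYP-D3(BJ)/def2-SVP, 5.4 eV, is smaller than the gap from the HOMO of partner B to the LUMO of partner A at B3LYP-D3(BJ)/def2-SVP, 6.7 eV.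

Only now comes the cost, and the terms must be fixed: energies are given in free energy (low modes after Grimme, 1 M) at ωB97M-V/def2-TZVP//B3LYP-D3(BJ)/def2-SVP in the gas phase and a barrier is counted from the complex of the two partners, unless something else is named. How high is the climb? The calculation gives a 10.9 kcal/mol barrier above the complex of the two partners, in free energy (low modes after Grimme, 1 M) at ωB97M-V/def2-TZVP//B3LYP-D3(BJ)/def2-SVP in the gas phase. Where does the step end? It ends with a -54.1 kcal/mol reaction energy between the minima at the two ends of the path, in free energy (low modes after Grimme, 1 M) at ωB97M-V/def2-TZVP//B3LYP-D3(BJ)/def2-SVP in the gas phase.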